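Notes to self on one step: `O=c1o[cH:1][cH:3][cH:7][cH:2]1.CC(=O)O[CH:9]=[CH2:4]>>CC(=O)O[C@@H:9]1[C@@H:1]2OC(=O)[C@@H:2]([CH:7]=[CH:3]2)[CH2:4]1`.

Seeing only the structures, the forecaster thought that the pyrone ring would act as the diene and the vinyl ester as the dienophile in one concerted cycloaddition. The step drawn here, read from left to right, is a Diels-Alder reaction of a 2-pyrone with an alkene. Partner A is `O=c1[cH:2][cH:7][cH:3][cH:1]o1`, which bears C1, C2, C3 and C7, and partner B is `[CH2:4]=[CH:9]OC(C)=O`, which bears C4 and C9. In the six-membered ring of partner A, C1 is the carbon bonded to the ring oxygen and C2 is the carbon bonded to the carbonyl carbon, with C3 and C7 between them. In partner B, C9 carries the acetoxy oxygen and C4 is the methylene end. Two bonds form, C2-C4 and C1-C9. In the drawn product C7-C3 is a double bond and C4-C9 is a single bond.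

The forecaster reasoned that the lactone carbonyl would draw density out of the diene and that the acetoxy oxygen would push density into the double bond. It argued that such a pairing should help bond formation, but that the regiochemistry here should work against it. Joining C9 to C1 would bring the two oxygen-bearing carbons together, which the forecaster judged to be a poorer electronic match. The forecaster thought the acetoxy group would also come close to the ring oxygen and add cost. It expected a barrier above that of a well matched cycloaddition. The forecaster reasoned that C4 would be the most nucleophilic and least hindered carbon of the dienophile. C2-C4 should therefore be the shorter forming bond, and C1-C9 should stay longer between its two hindered carbons. The forecaster pictured both bonds partly formed and a transition state roughly midway between reactants and product.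

Now the calculation, geometry first. The optimised saddle point has C2-C4 at 2.14 Å at the transition state; the forecast of 2.15 Å for C2-C4 is 0.01 Å longer than the calculated value and counts as a hit. For the bond joining the two oxygen-bearing carbons the structure has C1-C9 at 2.23 Å. The forecast of 2.38 Å for C1-C9 is 0.15 Å longer than the calculated value and counts as a hit. The product structure has C2-C4 at 1.56 Å at the product end of the path and C1-C9 at 1.55 Å.

Next, the electronic side of the saddle point. The charges are IAO charges and the bond orders are of Wiberg's kind, in the IAO basis, at B3LYP-D3(BJ)/def2-SVP. The forming bonds carry C2-C4 with a bond order of 0.43 at the transition state and C1-C9 with a bond order of 0.37. The ring bonds of partner A show C7-C3 with a bond order of 1.50, C2-C7 with a bond order of 1.33 and C3-C1 with a bond order of 1.36. The vinyl bond of partner B shows C4-C9 with a bond order of 1.43. C2-C4 has covered 44% of the way to its product bond order, and C1-C9 has covered 38% of the way to its product bond order. The two forming bonds have made 41% of their change in bond order on average. The structure has a synchronicity of 0.93 at the transition state. Along the path the bonds change in one stage. As to its place along the path, the blind forecast that the transition state would be central holds: the saddle point is central.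

On the frontier orbitals, the gap from the HOMO of partner B to the LUMO of partner A at B3LYP-D3(BJ)/def2-SVP, 5.1 eV, is smaller than the gap from the HOMO of partner A to the LUMO of partner B at B3LYP-D3(BJ)/def2-SVP, 6.2 eV. Partner B has given up 0.04 e of charge at the transition state, and partner A has taken up 0.04 e of charge at the transition state.

Energies now. Unless something else is named, an energy here is an electronic energy at ωB97X-D/def2-SVP on geometries from B3LYP-D3(BJ)/def2-SVP in the gas phase, and a barrier is counted from the complex of the two partners. On the distortion side, the 23.1 kcal/mol of electronic energy to distort partner A, the 12.9 kcal/mol of electronic energy to distort partner B and the electronic interaction energy of -19.0 kcal/mol between them add up to the barrier of 17.0 kcal/mol in electronic energy above the separated molecules at B3LYP-D3(BJ)/def2-SVP in the gas phase. As a whole the step has a -24.7 kcal/mol reaction energy in electronic energy between the minima at the two ends of the path at ωB97X-D/def2-SVP//B3LYP-D3(BJ)/def2-SVP in the gas phase. Last comes a barrier of 29.4 kcal/mol in electronic energy above the complex of the two partners at ωB97X-D/def2-SVP//B3LYP-D3(BJ)/def2-SVP in the gas phase, and the blind forecast of 27.0 kcal/mol for the barrier in electronic energy above the complex of the two partners at ωB97X-D/def2-SVP//B3LYP-D3(BJ)/def2-SVP in the gas phase lies 2.4 kcal/mol under the calculated value.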